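What separates the barrier of the step `C/[CH:5]=[C:2](C)\[C:7](N)=[CH:9]/O>>C[CH:5]1[C:2](C)=[C:7](N)[CH:9]1O` between two kinds of calculation on one set of geometries, and what allowance does that leave for a next step of its class? What changes in this step is this: a carbon-carbon bond forms, a carbon-carbon single bond becomes a double bond and two carbon-carbon double bonds become single bonds; the class of this step holds steps that start from one molecule, taken from a public data set and computed anew, that share one pattern of such changes with it. Membership goes by the changing bonds and by which of them share an atom, not by what else the molecule bears; the largest member has 10 non-hydrogen atoms. A methyl group and a hydrogen sit on C5, a methyl group on C2, an amino group on C7, and a hydroxyl group and a hydrogen on C9. These four carbons make up the chain of the reactant, an open diene whose double bonds are C2-C5 and C7-C9, joined by the single bond C7-C2. The two methyl groups stand on neighbouring carbons at one end of the chain, the amino and hydroxyl groups on neighbouring carbons at the other. C5 and C9 are the two ends, and the new bond C9-C5 forms between them. C2-C5 drops to a single bond, C7-C9 drops to a single bond, and C7-C2 rises to a double bond. At the saddle point the reacting atoms form a ring of four atoms. The product is a cyclobutene: new in it is the four-carbon ring, with C5 and C9 now saturated ring carbons and C2 and C7 the two ends of its one double bond. Geometries from B3LYP-D3(BJ)/def2-SVP; on them electronic energies in the gas phase, barriers from the minimum at the reactant end of the path. 53.4 kcal/mol at M06-2X/def2-TZVP, 51.6 kcal/mol at ωB97M-V/def2-TZVP: this step's barrier moves by -1.8 kcal/mol between the two. Eight of ten of the 388 steps of its class computed alike show a move between -1.9 kcal/mol and -1.1 kcal/mol, with a median of -1.5 kcal/mol: this step lies inside that span. Take the barrier at M06-2X/def2-TZVP of a next step computed alike and add the median of its class; the barrier at ωB97M-V/def2-TZVP should lie within 0.4 kcal/mol of that: in the class itself that held for eight of ten or more of the steps. With nothing added this step's barriers at M06-2X/def2-TZVP and at ωB97M-V/def2-TZVP lie 1.8 kcal/mol apart; adding the median gives 51.9 kcal/mol and leaves 0.3 kcal/mol: within the allowance. This step belongs to the 388 steps counted.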